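`C[C@:3](c1ccccc1)([CH2:4][CH:5]=[CH2:7])[CH:9]=[CH2:6]`

Six reacting atoms make up the ring in which the bonds change, a chair at the saddle point: C7, C5, C4, C3, C9 and C6, in that sequence around it. The step as drawn is `C[C@:3](c1ccccc1)([CH2:4][CH:5]=[CH2:7])[CH:9]=[CH2:6]>>C/[C:3](c1ccccc1)=[CH:9]\[CH2:6][CH2:7][CH:5]=[CH2:4]`. On the left stands a hydrocarbon built around one quaternary carbon, C3. That carbon carries four different groups: a methyl group, a phenyl group, an allyl group attached through its methylene carbon C4, and a vinyl group attached through C9. The allyl group continues from C4 to C5 and ends in the terminal methylene carbon C7, and the vinyl group ends in the terminal methylene carbon C6. On the right stands an open chain of six carbons, running C3, C9, C6, C7, C5, C4, with a double bond at each end of it. The methyl and phenyl groups are still on C3.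

As drawn, from left to right, this step is a Cope rearrangement.

Now go round the ring atom by atom. C7 and C6 are the two terminal alkene carbons of the reactant, one from the allyl group and one from the vinyl group, and the new bond C7-C6 forms between them. On the opposite side of the ring, C4-C3, the bond that holds the allyl group on the quaternary carbon, breaks. That is one bond made and one bond lost. The other four bonds of the ring stay in place and change their order. C5-C4 rises to a double bond, and C3-C9 rises to a double bond. C7-C5 drops to a single bond, and C9-C6 drops to a single bond.

Among the six reacting atoms, C3 is the one that bears anything besides hydrogen and ring atoms: the methyl group and the phenyl group. C4, C6 and C7 each carry two hydrogens, and C5 and C9 each carry one. The forming bond therefore joins two methylene carbons, while the breaking bond runs from a methylene carbon to the carbon with the methyl and phenyl groups. C3 is a stereocentre in the reactant and a double-bond carbon in the product, where the phenyl group stands directly on the alkene C3-C9. The other alkene of the product, C5-C4, ends in a bare methylene carbon.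

At B3LYP-D3(BJ)/def2-SVP in the gas phase: electronic energies, counted from the minimum at the reactant end of the path; a bond's progress is the share made of its change in Wiberg bond order between the path's two ends. 28.4 kcal/mol is the barrier, -7.4 kcal/mol the reaction energy. The saddle point in numbers: C7-C6 2.21 Å (bond order 0.38) and C4-C3 2.16 Å (bond order 0.42). On the mean the two forming and breaking bonds have come 47% of their way at the saddle point; the 509 steps of its class computed alike show a median of 49%, eight of ten between 47% and 53%: this step lies at the lower edge of that span, within a point of its end. Halved at the median of their reaction energies, -2.0 kcal/mol, these steps show a median of 48% at the saddle points of the half with the lower reaction energies and of 50% in the other half: in this class the bonds have come less far at the saddle points of the steps with the lower reaction energies; this step is of the half with the lower reaction energies. Taken class by class, 87 classes computed alike: the classes' saddle points lie at a median of 27% in the third with the most downhill median reaction energies (-107.9 kcal/mol to -31.5 kcal/mol), 39% in the middle third, 51% in the third at the uphill end (-9.5 kcal/mol to +39.7 kcal/mol); this step's class, at -2.0 kcal/mol, belongs to the last third; for related steps textbooks know this direction, the more downhill the earlier the saddle point, as the Hammond postulate. On a next step of this step's class allow for 4 points to either side of the class's median: eight of ten or more of its steps lie within that; less far the lower that next step's reaction energy. B3LYP-D3(BJ)/def2-SVP puts this step's barrier too low: on the same geometries ωB97M-V/def2-TZVP gives 36.1 kcal/mol.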